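Study notes on this step, starting at the reactant end, where the drawing still shows two separate molecules. The reaction as drawn: `O=C(C(F)(F)F)[C:2]#[N+:7][S-:5].[CH2:9]=[O:3]>>O=C(C(F)(F)F)[C:2]1=[N:7][S:5][CH2:9][O:3]1`.

As drawn, from left to right, this step is a 1,3-dipolar cycloaddition of a nitrile sulfide to a carbonyl group.

Take the left side one molecule at a time. In `O=C(C(F)(F)F)[C:2]#[N+:7][S-:5]` the chain runs from a carbonyl carbon to C2, then to N7, then to S5. That carbonyl carbon also carries the trifluoromethyl group. C2-N7 is drawn as a triple bond, with a formal plus on N7 and a formal minus on S5. The other molecule, `[CH2:9]=[O:3]`, has a carbon-oxygen double bond between C9 and O3, and C9 carries two hydrogens. On the left, C9 has no bond to S5 and O3 has no bond to C2.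

Now the right side. The drawn product `O=C(C(F)(F)F)[C:2]1=[N:7][S:5][CH2:9][O:3]1` holds a five-membered ring. Going round it: C2, N7, S5, C9, O3, and back to C2. Both formal charges are gone. Two bonds form, C2-O3 and S5-C9. Each one joins an end of the three-atom unit of C2, N7 and S5 to one end of the other molecule. C2-N7 is drawn double on this side and O3-C9 single. The carbonyl group with its trifluoromethyl group stays on C2 in both drawings, and N7 sits between C2 and S5 in both.

What is open now is how the path gets from the left side to the right side, and that takes numbers. Conventions for these notes: what follows is electronic energy at B3LYP-D3(BJ)/def2-SVP in the gas phase wherever nothing else is named, with each barrier counted from the complex of the two partners. Also, bond orders are Wiberg bond orders in the IAO basis.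

Along the path, the pairs to watch are C2 with O3 and S5 with C9. 24% into the stretch of the path in which the bonds change, the electronic energy at B3LYP-D3(BJ)/def2-SVP in the gas phase stands at 6.0 kcal/mol above the complex of the two partners; C2-O3 is 2.30 Å long (bond order 0.09), S5-C9 is 2.83 Å long (0.15).

Where does the transition state lie? The transition state lies at 50% of the stretch of the path in which the bonds change. How high does it stand? The calculation gives a barrier of 9.6 kcal/mol in electronic energy above the complex of the two partners at B3LYP-D3(BJ)/def2-SVP in the gas phase. Next to it goes a barrier of 10.1 kcal/mol in electronic energy above the complex of the two partners at ωB97M-V/def2-TZVP//B3LYP-D3(BJ)/def2-SVP in the gas phase. How far have the bond changes come at that saddle point? Judged by how far the bond changes have come at the transition state, 33% on average (under 40% early, over 60% late), the transition state is early; the per cent of the stretch says where it lies on the way, which is another measure. Along the path the bonds change in one stage.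

Then the atoms to read are again C2 and O3, S5 and C9. 100% into the stretch of the path in which the bonds change, the electronic energy at B3LYP-D3(BJ)/def2-SVP in the gas phase stands at 22.1 kcal/mol below the complex of the two partners; C2-O3 is 1.39 Å long (bond order 1.01), S5-C9 is 2.08 Å long (0.88). The point at 100% of that stretch is not the path's end: its energy stands 6.1 kcal/mol above the minimum at the product end of the path. The step comes with a reaction energy in electronic energy between the minima at the two ends of the path at B3LYP-D3(BJ)/def2-SVP in the gas phase that comes to -28.2 kcal/mol. B3LYP-D3(BJ)/def2-SVP puts this step's reaction energy too high: on the same geometries ωB97M-V/def2-TZVP gives -40.0 kcal/mol.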